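What can be read off the drawings before any energy is asked for? In `Cl[c:7]1o[cH:6][cH:3][cH:1]1` a chlorine sits on C7, the ring oxygen joins C7 to C6, and C6 carries only hydrogen. In `C1CC1[CH:4]=[O:8]` the carbonyl carbon C4 bears a cyclopropyl ring and is double-bonded to O8. The product `Cl[C@:7]12O[C@H:6]([CH:3]=[CH:1]1)[O:8][C@H:4]2C1CC1` shows what must happen: C7-C4 forms, C6-O8 forms, and C1-C3 rises to a double bond, while C4-O8, C7-C1 and C3-C6 drop to single bonds. The reacting atoms make a ring of six at the exo transition state.

How high should the climb be? The forecaster reasoned that the furan would have to give up its cyclic stabilisation. It reasoned that an aldehyde with a strong carbonyl pi bond should be a poor partner for this diene. The forecaster concluded that the barrier would be high and that the reaction would run slightly toward the product side in energy.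

A number needs its convention: unless something else is named, an energy here is an electronic energy at ωB97M-V/def2-TZVP on geometries from B3LYP-D3(BJ)/def2-SVP in the gas phase, and a barrier is counted from the separated molecules. For this saddle point the calculation finds a 28.1 kcal/mol barrier in electronic energy above the separated molecules at ωB97M-V/def2-TZVP//B3LYP-D3(BJ)/def2-SVP in the gas phase. On the height, the blind forecast of 31.0 kcal/mol for the barrier in electronic energy above the separated molecules at ωB97M-V/def2-TZVP//B3LYP-D3(BJ)/def2-SVP in the gas phase was 2.9 kcal/mol too high. Between the two sides lies a 1.9 kcal/mol reaction energy in electronic energy between the separate, relaxed molecules of the two sides at ωB97M-V/def2-TZVP//B3LYP-D3(BJ)/def2-SVP in the gas phase. The blind forecast of -4.0 kcal/mol for the reaction energy in electronic energy between the separate, relaxed molecules of the two sides at ωB97M-V/def2-TZVP//B3LYP-D3(BJ)/def2-SVP in the gas phase was 5.9 kcal/mol too low.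

Which kind of energy is meant? Step by step: going from electronic energy to electronic energy with zero-point energy at B3LYP-D3(BJ)/def2-SVP in the gas phase raises the barrier, counted from the separated molecules, by 1.2 kcal/mol. Next, going from electronic energy to enthalpy at B3LYP-D3(BJ)/def2-SVP in the gas phase moves the barrier, counted from the separated molecules, by 0.4 kcal/mol, which counts as about the same. Then comes the entropy term, where going from electronic energy to free energy (harmonic, 1 atm) at B3LYP-D3(BJ)/def2-SVP in the gas phase raises the barrier, counted from the separated molecules, by 14.7 kcal/mol. How are the softest vibrations to be handled? In the treatment after Grimme, each vibration's entropy lies between that of a harmonic oscillator and that of a free rotor, nearer the rotor the softer the vibration, while zero-point energy and enthalpy stay harmonic. With it the computed value is a 43.1 kcal/mol barrier in free energy (low modes after Grimme, 1 atm) above the separated molecules at ωB97M-V/def2-TZVP//B3LYP-D3(BJ)/def2-SVP in the gas phase. With the other standard state one has a 41.2 kcal/mol barrier in free energy (low modes after Grimme, 1 M) above the separated molecules at ωB97M-V/def2-TZVP//B3LYP-D3(BJ)/def2-SVP in the gas phase.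

From where is the count taken? The two partners can also meet in a complex, and from that zero the same saddle point stands as a 31.4 kcal/mol barrier in electronic energy above the complex of the two partners at ωB97M-V/def2-TZVP//B3LYP-D3(BJ)/def2-SVP in the gas phase.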